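A: In `CC(C)[C:9]#[N+:3][CH-:2]/[C:6](C)=[N:7]/C1CC1>>CC(C)[c:9]1[n:3][cH:2][c:6](C)[n:7]1C1CC1` the one bond to make is C9-N7, and no bond is drawn as broken.

B: What about the other bonds among the ring atoms?

A: C6-N7 drops to a single bond and C2-C6 rises to a double bond. C9-N3 is drawn triple on the left and stands as a ring bond on the right.

B: And the formal charges?

A: On the left, N3 carries the plus and C2 the minus. The right side is neutral, with a ring of five atoms: C9, N3, C2, C6 and N7. The isopropyl group stands on C9, the methyl group on C6 and the cyclopropyl group on N7.

B: The step drawn here, read from left to right, is a ring closure of a C-imidoyl nitrile ylide to an imidazole.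

A: The saddle point and the minima on both sides were optimised at B3LYP-D3(BJ)/def2-SVP. Every other level is a single point on those structures.

B: Then three questions are open. How high is the barrier, what is the reaction energy, and how far do these numbers differ from level to level?

A: Start at home. Unless something else is named, barriers are counted from the reactant at its lowest located minimum and given in electronic energy, in the gas phase, at B3LYP-D3(BJ)/def2-SVP.

B: What is the barrier?

A: The calculation gives a barrier that comes to 1.4 kcal/mol in electronic energy above the reactant at its lowest located minimum at B3LYP-D3(BJ)/def2-SVP in the gas phase.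

B: And the energy of the whole step?

A: For the step from ylide to imidazole, it comes to a -57.5 kcal/mol reaction energy in electronic energy between the reactant and the product, each at its lowest located minimum at B3LYP-D3(BJ)/def2-SVP in the gas phase.

B: Now take the dispersion-free name, B3LYP/6-31G(d). What comes out?

A: This single point has a barrier that comes to 3.5 kcal/mol in electronic energy above the reactant at its lowest located minimum at B3LYP/6-31G(d)//B3LYP-D3(BJ)/def2-SVP in the gas phase. For the whole step it has a -53.6 kcal/mol reaction energy in electronic energy between the reactant and the product, each at its lowest located minimum at B3LYP/6-31G(d)//B3LYP-D3(BJ)/def2-SVP in the gas phase.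

B: How does that barrier stand against the geometry's own level?

A: Set against B3LYP-D3(BJ)/def2-SVP, B3LYP/6-31G(d)//B3LYP-D3(BJ)/def2-SVP raises the barrier, counted from the reactant at its lowest located minimum, by 2.1 kcal/mol; both barriers are in electronic energy in the gas phase.

B: Keep the basis set and turn to M06-2X/6-31G(d).

A: Here the step shows a barrier that comes to 2.3 kcal/mol in electronic energy above the reactant at its lowest located minimum at M06-2X/6-31G(d)//B3LYP-D3(BJ)/def2-SVP in the gas phase. Its overall figure is a -65.3 kcal/mol reaction energy in electronic energy between the reactant and the product, each at its lowest located minimum at M06-2X/6-31G(d)//B3LYP-D3(BJ)/def2-SVP in the gas phase.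

B: And the shift?

A: Set against B3LYP-D3(BJ)/def2-SVP, M06-2X/6-31G(d)//B3LYP-D3(BJ)/def2-SVP moves the barrier, counted from the reactant at its lowest located minimum, by 0.9 kcal/mol: the two values count as about the same; both barriers are in electronic energy in the gas phase.

B: Next is ωB97X-D/def2-SVP, which shares its basis set with the level of the geometry.

A: That single point yields a barrier that comes to 0.6 kcal/mol in electronic energy above the reactant at its lowest located minimum at ωB97X-D/def2-SVP//B3LYP-D3(BJ)/def2-SVP in the gas phase. For the whole step, it yields a -67.5 kcal/mol reaction energy in electronic energy between the reactant and the product, each at its lowest located minimum at ωB97X-D/def2-SVP//B3LYP-D3(BJ)/def2-SVP in the gas phase.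

B: What is the shift there?

A: Set against B3LYP-D3(BJ)/def2-SVP, ωB97X-D/def2-SVP//B3LYP-D3(BJ)/def2-SVP moves the barrier, counted from the reactant at its lowest located minimum, by 0.8 kcal/mol: the two values count as about the same; both barriers are in electronic energy in the gas phase.

B: One basis set remains to try with that name: ωB97X-D/def2-TZVP.

A: On the same structures the step has a barrier that comes to 1.4 kcal/mol in electronic energy above the reactant at its lowest located minimum at ωB97X-D/def2-TZVP//B3LYP-D3(BJ)/def2-SVP in the gas phase. Its overall figure there is a -63.9 kcal/mol reaction energy in electronic energy between the reactant and the product, each at its lowest located minimum at ωB97X-D/def2-TZVP//B3LYP-D3(BJ)/def2-SVP in the gas phase.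

B: And the last shift?

A: Set against B3LYP-D3(BJ)/def2-SVP, ωB97X-D/def2-TZVP//B3LYP-D3(BJ)/def2-SVP moves the barrier, counted from the reactant at its lowest located minimum, by 0.0 kcal/mol: the two values count as about the same; both barriers are in electronic energy in the gas phase.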